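I start with what is drawn. The reactant is `[H]/[N:9]=[N:7]/[CH2:4][C:5](C)(N)[CH:8](C)C`. C5 carries a methyl group and an amino group. On one side it is joined to the methylene carbon C4, on the other to C8. C8 carries two methyl groups and the hydrogen H8. C4 is bonded to N7, and N7 is doubly bonded to N9, which has one hydrogen of its own.

Now the bonds. I count round: H8, C8, C5, C4, N7, N9. In the transition state the reacting atoms form a ring of six atoms. N9-H8 forms. C8-H8 breaks. C5-C4 breaks. C5-C8 rises to a double bond. C4-N7 rises to a double bond. N9-N7 drops to a single bond. Two molecules come out: `CC(C)=C(C)N` and `C=NN`.

What would one expect with no number at hand? The forecaster reasoned that the amino group on C5 would support the carbon left when C5-C4 breaks. It thought that N9 should take up a hydrogen readily. The forecaster judged that a ring shift of this kind would still cost a good deal, and it reasoned that the reactant would have nothing stored to release. From these two sides it guessed its value for the barrier. On the hydrogen, the forecaster pictured C8-H8 stretching while N9-H8 would not yet have developed, so that C8-H8 should change before N9-H8. It assumed that the two ends of the path would lie close in energy and that the bond changes would be balanced, so the transition state should be central. It expected a single pass with no intermediate, that is, one stage.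

Now I walk the path. I fix the conventions before I go on: energies are given in electronic energy at B3LYP-D3(BJ)/def2-SVP in the gas phase, unless something else is named, and a barrier is counted from the minimum at the reactant end of the path. Also, by bond order is meant the Wiberg bond order in the IAO basis.

I look at the reactant end. Where does H8 stand between C8 and N9, and how long is the bond from C5 to C4? In the calculation, at 2% of the stretch of the path in which the bonds change the electronic energy at B3LYP-D3(BJ)/def2-SVP in the gas phase is 10.3 kcal/mol above the minimum at the reactant end of the path, with N9-H8 at 1.91 Å (bond order 0.06), C8-H8 at 1.10 Å (0.88), C5-C4 at 1.60 Å (0.92).

Next I ask where the top is. The computed path answers that the transition state lies at 72% of the stretch of the path in which the bonds change. I go to the point beside it and look at the same three bonds again. There, at 76% of the stretch of the path in which the bonds change the electronic energy at B3LYP-D3(BJ)/def2-SVP in the gas phase is 35.7 kcal/mol above the minimum at the reactant end of the path, with N9-H8 at 1.30 Å (bond order 0.50), C8-H8 at 1.38 Å (0.40), C5-C4 at 2.43 Å (0.20).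

One comparison of the bonds at the top is available to me: at the transition state, C5-C4 is further along than C8-H8.

How high is the top itself? The climb comes out as a 36.9 kcal/mol barrier in electronic energy above the minimum at the reactant end of the path at B3LYP-D3(BJ)/def2-SVP in the gas phase. On the same geometries the second method gives a 47.8 kcal/mol barrier in electronic energy above the minimum at the reactant end of the path at ωB97M-V/def2-TZVP//B3LYP-D3(BJ)/def2-SVP in the gas phase.

Now I settle accounts with the forecast, item by item. On the height, the blind forecast of 38.0 kcal/mol for the barrier in electronic energy above the minimum at the reactant end of the path at B3LYP-D3(BJ)/def2-SVP in the gas phase came out 1.1 kcal/mol too high, which counts as a hit. The blind forecast that the path would run in one stage holds: the path runs in one stage. As for where the top sits, the forecast that the transition state would be central holds: judged by how far the bond changes have come, the transition state is central. The hydrogen's two bonds remain: the forecast that C8-H8 would change before N9-H8 along the path stays open: the calculation does not settle it.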